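Which bonds have to be made and broken in this step, `CN1[CH2:1][CH:2]=[C:7](c2cccc(C#N)c2)[CH2:6]1>>Cn1[cH:1][cH:2][c:7](-c2cccc(C#N)c2)[cH:6]1.[H][H]`?

One bond has to be made and two have to be broken: H1-H6 forms, while H1-C1 and C6-H6 break. As drawn, from left to right, this step is a loss of dihydrogen from a five-membered ring (a 1,4-elimination across the ring).

Let us go through the reactant, `CN1[CH2:1][CH:2]=[C:7](c2cccc(C#N)c2)[CH2:6]1`, atom by atom. It is a neutral molecule built on a five-membered ring of one nitrogen and four carbons, and the nitrogen carries a methyl group. The ring nitrogen is bonded to both C1 and C6, so the two carbons that give up hydrogen are the two ring neighbours of the nitrogen. Each of them is a methylene carbon: C1 holds H1 and a second hydrogen, and C6 holds H6 and a second hydrogen. Between them lie C2 and C7, the two ends of the ring's double bond. C2 bears one hydrogen. C7 bears a benzene ring, and that benzene ring has a cyano group in the meta position relative to C7. C1 is bonded to C2, and C6 to C7, so the carbon chain of the ring runs C1, C2, C7, C6.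

Giving up H1 and H6 leaves C1 and C6 with one hydrogen each, and the bonding inside the ring is rearranged. C1-C2 rises to a double bond, C7-C6 rises to a double bond, and C2-C7 drops to a single bond. The product `Cn1[cH:1][cH:2][c:7](-c2cccc(C#N)c2)[cH:6]1` is a pyrrole ring with the methyl group on nitrogen and the cyanophenyl group on C7; the other product is dihydrogen, `[H][H]`, made of H1 and H6.

Gas phase, electronic energies, barriers from the reactant at its lowest located minimum; the geometries come from B3LYP-D3(BJ)/def2-SVP. At B3LYP-D3(BJ)/def2-SVP this step's barrier is 45.6 kcal/mol, at B3LYP-D3(BJ)/def2-TZVP 46.3 kcal/mol: a move by +0.7 kcal/mol. In its class, 149 steps computed alike, the same change comes to +0.9 kcal/mol in the median and to between +0.3 kcal/mol and +1.7 kcal/mol in eight of ten: this step lies inside that span. A next step of this class computed alike: its barrier at B3LYP-D3(BJ)/def2-SVP plus the class's median, give or take 0.8 kcal/mol, is what to expect at B3LYP-D3(BJ)/def2-TZVP: it held in eight of ten or more of these steps. On this step itself 45.6 kcal/mol with the median added gives 46.5 kcal/mol, 0.2 kcal/mol from the 46.3 kcal/mol at B3LYP-D3(BJ)/def2-TZVP: within that allowance.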